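Notes to self, groups around the reacting atoms come up straight from the drawing: `FC(F)(F)[C:7]#[N+:3][S-:4].CO[C@@H](C)[CH:9]=[O:6]>>CO[C@@H](C)[C@@H:9]1[C:7](C(F)(F)F)=[N:3][S:4][O:6]1`. To keep the names straight, partner A is `FC(F)(F)[C:7]#[N+:3][S-:4]`, which bears N3, S4 and C7, and partner B is `CO[C@@H](C)[CH:9]=[O:6]`, which bears O6 and C9. C7 carries the trifluoromethyl group and is drawn triple-bonded to N3, which bears a formal plus charge. S4 is the end atom, bonded only to N3, and bears a formal minus charge. C9 is the aldehyde carbon, double-bonded to O6, and its neighbour is a stereocentre with a methoxy group and a methyl group on it.

Two bonds form, C7-C9 and S4-O6. The product is drawn with a five-membered ring. C7-N3 is drawn triple on the left and double on the right, and C9-O6 drops to a single bond. The step drawn here, read from left to right, is a 1,3-dipolar cycloaddition of a nitrile sulfide to a carbonyl group. This way round is computed here as a rival to the other one; whether partners of these two kinds take it in an experiment is not said here.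

Open questions for me: does the path pass through an intermediate, how long are the new bonds at the transition state, which partner gives electrons, how high is the climb, and where does the step end?

The path has a single stage. The transition state, with a single imaginary frequency of 397i cm-1, has C7-C9 at 2.01 Å and S4-O6 at 2.44 Å at the transition state. For scale, the product has a C7-C9 distance of 1.53 Å at the product end of the path and an S4-O6 distance of 1.72 Å.

Next, how far has each new bond come? Charges are IAO charges and bond orders are Wiberg bond orders in the IAO basis, at B3LYP-D3(BJ)/def2-SVP. The bond order of C7-C9 at the transition state, 0.42, is larger than that of S4-O6, 0.27. C7-C9 has covered 43% of the way to its product bond order at the transition state, and S4-O6 has covered 32% of the way to its product bond order. The two drawn multiple bonds stand at a C7-N3 bond order of 2.01 and a C9-O6 bond order of 1.54. Placing the whole structure on the path: the two forming bonds have made 38% of their change in bond order on average, and the transition state is early.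

Which way do the electrons go? Partner A has given up 0.16 e of charge at the transition state, and partner B has taken up 0.16 e of charge at the transition state. At the sulfur end, the path runs from S4 with a charge of -0.01 e at the reactant end of the path to S4 with a charge of 0.30 e at the transition state. For the oxygen, the same two points give O6 with a charge of -0.36 e at the reactant end of the path and O6 with a charge of -0.45 e at the transition state.

Now the energy. Energies are given in electronic energy at ωB97M-V/def2-TZVP//B3LYP-D3(BJ)/def2-SVP in the gas phase, unless something else is named, and a barrier is counted from the separated molecules. How high is the climb? The calculation gives a barrier of 9.4 kcal/mol in electronic energy above the separated molecules at ωB97M-V/def2-TZVP//B3LYP-D3(BJ)/def2-SVP in the gas phase. And where does the step end? It closes with a reaction energy in electronic energy between the separate, relaxed molecules of the two sides at ωB97M-V/def2-TZVP//B3LYP-D3(BJ)/def2-SVP in the gas phase that comes to -38.6 kcal/mol.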